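The reactant side is one open chain: an aldehyde whose neighbouring carbon carries a hydroxyl group, then a methylene, then a trisubstituted alkene with a methyl group on each alkene carbon.

`C/[CH:7]=[C:1](/C)C[CH:5](O)[CH:9]=O>>C[CH:7]([CH:9]=O)[C:1]1(C)C[CH:5]1O`

On the product side a three-membered carbon ring bears the hydroxyl group, and the formyl group sits on a new carbon outside that ring. In the drawing C5-C1 forms, C9-C7 forms and C5-C9 breaks.

In e, and in the order reactant end of the path, transition state, product end, the labelled atoms bear these IAO charges, at B3LYP-D3(BJ)/def2-SVP: C5 0.07, 0.05, 0.09; C9 0.25, 0.14, 0.28; C7 -0.15, -0.14, -0.14; C1 0.00, 0.20, 0.00.

C1 is the alkene carbon that holds a methyl group and the methylene, and C9 is the carbonyl carbon of the aldehyde; at the transition state C1 is more positive than at the reactant end of the path, by 0.20 e, and than at the product end, by 0.20 e; at the transition state C9 is more negative than at the reactant end of the path, by 0.11 e, and than at the product end, by 0.14 e.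

The Wiberg bond orders (IAO basis, at B3LYP-D3(BJ)/def2-SVP) of the bonds that change, again at the reactant end of the path, the transition state and the product end: C5-C1 0.00, 0.19, 0.93; C9-C7 0.00, 0.77, 0.98; C5-C9 0.97, 0.60, 0.00; C1-C7 1.87, 1.11, 0.98.

C9-C7 ties the formyl carbon to the outer alkene carbon, and C5-C1 closes the three-membered ring at the hydroxyl-bearing carbon; of the bonds that form or break, C9-C7, which forms, has come furthest at the transition state, 78% of its change in bond order, and C5-C1, which forms, least, 20%.

A synchronicity of 1 would mean that the bonds that form or break (C5-C1, C9-C7 and C5-C9) have all gone through the same share of their change in bond order at the transition state; it is 0.64, and the bonds that only change their order are not counted in it.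

C5-C9 makes up 69% of the stretching of the three forming and breaking bonds in the transition state's imaginary mode (653i cm-1): the largest share.

Added up over the changing bonds that end at one atom, the Wiberg orders at the reactant end of the path, at the transition state and at the product end come to: C1 (C5-C1 and C1-C7): 1.87, 1.30, 1.91, lowest at the transition state; C9 (C9-C7 and C5-C9): 0.97, 1.37, 0.98, highest at the transition state.

Where a labelled carbon or hydrogen atom with two or more changing bonds is more positive at the transition state than at either end of the path, the sum of these bonds' orders is lowest at the transition state, by 0.10 or more against both ends, in 84 of every 100 such atoms in the steps computed for this set as this one was, neither lowest nor highest by that much in 15, and highest in 1; C1 belongs to the 84 with the lowest sum at the transition state.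

For moving the formyl group from C5 across to C7 in this way, the calculation finds a barrier in electronic energy above the minimum at the reactant end of the path at ωB97M-V/def2-TZVP//B3LYP-D3(BJ)/def2-SVP in the gas phase that comes to 61.5 kcal/mol.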